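What can I read off this step from the drawing alone, atom by atom?

Start with the groups in `COC(=O)[C:5](/[CH:8]=[N:4]/c1ccccc1)=[N+:6]=[N-:3]>>COC(=O)[c:5]1[cH:8][n:4](-c2ccccc2)[n:3][n:6]1`: C5 carries the methyl ester group, C8 carries one hydrogen, and N4 carries the phenyl ring. The step drawn here, read from left to right, is a ring closure of an alpha-diazoimine to a 1,2,3-triazole.

On the left stands an open chain of five atoms, running N3, N6, C5, C8, N4, with the ester carbon attached to C5, the middle atom of the chain. C5 bears no hydrogen, and its three neighbours are N6, C8 and the ester carbon. At one end of the chain lies the diazo group, in which C5 is doubly bonded to N6 and N6 is doubly bonded to the terminal N3. As drawn, N6 has a formal positive charge and N3 a formal negative charge. At the other end lies the imine, with C8 doubly bonded to N4.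

On the right stands the triazole, a five-membered ring with no formal charge on any atom. The two molecules are isomers: no atom is gained or lost. The two ends of the chain have met, and N4-N3 forms as the one new bond of the drawing. No bond is gone. Written with alternating single and double bonds in the ring, C8-C5 rises to a double bond, and N4-C8 and C5-N6 each drop to a single bond. N4, with two neighbours in the imine, has three in the triazole: C8, N3 and the phenyl carbon. N3, with one neighbour at the end of the chain, has two in the ring.

Reaction energies are differences between the reactant and the product, each at its lowest located minimum; one set of geometries, optimised at B3LYP-D3(BJ)/def2-SVP, serves both levels; the energies are electronic, in the gas phase. The reaction energy of this step is -14.1 kcal/mol at B3LYP-D3(BJ)/def2-SVP, -18.8 kcal/mol at ωB97M-V/def2-TZVP; the shift is -4.7 kcal/mol. For this class (92 counted steps), the median shift is -4.5 kcal/mol, with eight of ten between -5.7 kcal/mol and -3.9 kcal/mol; this step is among those counted and lies inside that span. On a further step of the class, the reaction energy at ωB97M-V/def2-TZVP is estimated as the one at B3LYP-D3(BJ)/def2-SVP less 4.5 kcal/mol, with a margin of 1.2 kcal/mol, that span's farthest reach from its median; the margin is on the shift between the two levels alone, not on how accurate either level is. Applied to this step, the rule turns -14.1 kcal/mol into -18.6 kcal/mol (less 4.5 kcal/mol), against -18.8 kcal/mol at ωB97M-V/def2-TZVP; the two values lie 0.2 kcal/mol apart, inside the margin.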